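`COc1ccc([C@:8]2(C)[CH:6]=[CH:2][CH2:4][S:7]2(=O)=O)cc1>>COc1ccc(/[C:8](C)=[CH:6]/[CH:2]=[CH2:4])cc1.O=[S:7]=O`

`COC[C@:8]1(C)[CH:6]=[CH:2][CH2:4][S:7]1(=O)=O>>COC/[C:8](C)=[CH:6]/[CH:2]=[CH2:4].O=[S:7]=O`

The two reactions drawn here belong to one class: read from left to right, each is a cheletropic loss of sulfur dioxide from a 3-sulfolene to a diene.

One change separates the two structures: the group on C8, a 4-methoxyphenyl group in the 4-methoxyphenyl member and a methoxymethyl group in the methoxymethyl member. Both reactants share the rest. Each is a ring of five atoms, four carbons and one sulfur, with two oxygens double-bonded to the sulfur. The ring runs S7, C8, C6, C2, C4 and back to S7, with its one carbon-carbon double bond between C6 and C2. C4 is a methylene, and C6 and C2 carry one hydrogen each. C8 is a stereocentre with four substituents: S7, C6, a methyl group and the varied group.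

Note for later: the varied group is bonded directly to C8, a reacting atom. In the 4-methoxyphenyl member, C8 is attached to a carbon of a benzene ring, with the methoxy group at the para position. In the methoxymethyl member, C8 is attached to a methylene carbon that carries the methoxy oxygen.

Two bonds break in both reactions: C8-S7 and C4-S7. In the carbon chain, C8-C6 rises to a double bond. C6-C2 drops to a single bond. C2-C4 rises to a double bond.

The products are sulfur dioxide, which holds S7, and an open-chain diene running C8, C6, C2, C4. C4 is its methylene end, and C8 keeps its methyl group and the varied group.

Electronic energy and the gas phase apply to every barrier here; no structure is optimised anew for either level: the geometries are those of B3LYP-D3(BJ)/def2-SVP; at 1.0 kcal/mol or less a gap counts as too close to call; the zero of both barriers is the reactant at its lowest located minimum.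

At B3LYP-D3(BJ)/def2-SVP, the 4-methoxyphenyl member has a barrier of 17.2 kcal/mol and the methoxymethyl member one of 23.8 kcal/mol; the gap is 6.6 kcal/mol, and the lower barrier is the 4-methoxyphenyl member's.

For the 4-methoxyphenyl member the barrier at ωB97M-V/def2-TZVP is 31.8 kcal/mol, for the methoxymethyl member it is 37.5 kcal/mol: the two lie 5.7 kcal/mol apart, and the 4-methoxyphenyl member has the lower barrier.

Set against B3LYP-D3(BJ)/def2-SVP, ωB97M-V/def2-TZVP moves the 4-methoxyphenyl member's barrier by +14.6 kcal/mol and the methoxymethyl member's by +13.7 kcal/mol; taken as the methoxymethyl member's barrier less the 4-methoxyphenyl member's, the gap is +6.6 kcal/mol at B3LYP-D3(BJ)/def2-SVP and +5.7 kcal/mol at ωB97M-V/def2-TZVP, a move of 0.9 kcal/mol.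

Across 397 counted pairs of 293 reactions in this class, by size, the median move is 13.9 kcal/mol for a barrier and 0.6 kcal/mol for a gap, and eight gaps of ten move by 1.1 kcal/mol or less; where the gap is called at B3LYP-D3(BJ)/def2-SVP, in 225 pairs, the order holds at ωB97M-V/def2-TZVP in 188, turns in none and is too close to call in 37; this pair is one of those counted.

When a further pair of the class is taken up, take the gap at B3LYP-D3(BJ)/def2-SVP as the estimate of the gap at ωB97M-V/def2-TZVP, usually to within 1.1 kcal/mol; against a gap's 0.6 kcal/mol, a barrier's own median move is 13.9 kcal/mol: twice as much or more; these numbers are on the change of level alone, not on how true either level is.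

This pair's gap moves by 0.9 kcal/mol, within the allowance of 1.1 kcal/mol; the order of the two holds, with the 4-methoxyphenyl member the lower at B3LYP-D3(BJ)/def2-SVP as at ωB97M-V/def2-TZVP.

How often such an estimate holds was counted on some computed cases of the class; for further cases it may hold less often.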